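Which bonds have to be made and which broken in `C/[N:1]=[N+:3](\C)[N-:6]C(=O)C(F)(F)F.C1CC1[CH:9]=[CH2:4]>>C[N:1]1[N:3](C)[N:6](C(=O)C(F)(F)F)[C@H:9](C2CC2)[CH2:4]1`? Two bonds form: N1-C4 and N6-C9. And what gives way? N1-N3 drops to a single bond and C4-C9 drops to a single bond, and both links stay in place. As drawn, from left to right, this step is a 1,3-dipolar cycloaddition of an azimine to an alkene.

What are you looking at on the left? The azimine `C/[N:1]=[N+:3](\C)[N-:6]C(=O)C(F)(F)F` is an open chain of three nitrogens. N1 stands at one end of the chain, joined by its double bond to the middle nitrogen, N3. You will see the formal plus charge on N3 and the formal minus charge on N6, the other end of the chain. N3-N6 is drawn as a single bond on both sides of the arrow.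

What sits on these nitrogens? N1 and N3 each bear a methyl group. N6 bears a carbonyl group, and the carbon of that carbonyl holds a trifluoromethyl group.

Now take the alkene `C1CC1[CH:9]=[CH2:4]`. Its double bond runs between C4 and C9. C4 is a plain methylene end with two hydrogens. C9 holds one hydrogen and a cyclopropyl group, a ring of three carbons attached directly to the alkene carbon.

How do the two molecules pair up? Look at the labels: the chain end N1 meets the methylene end C4, and the chain end N6 meets C9, the carbon with the cyclopropyl group. That gives you the product `C[N:1]1[N:3](C)[N:6](C(=O)C(F)(F)F)[C@H:9](C2CC2)[CH2:4]1`. In it, N1, N3, N6, C9 and C4 make up a ring of five atoms, and the formal charges of the azimine are gone. Each nitrogen keeps its group: methyl on N1, methyl on N3, the carbonyl group with its trifluoromethyl group on N6. The cyclopropyl ring stays intact on C9, which is drawn with a defined configuration.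

The calculation follows a path from the saddle point down to both ends of this step. At that saddle point the reacting atoms form a ring of five atoms, and its shape is endo.

Counted from the complex of the two partners, the energies are electronic, at B3LYP-D3(BJ)/def2-SVP in the gas phase; how far a bond has come is measured by the share made of its change in Wiberg bond order from end to end of the path. The barrier comes to 12.8 kcal/mol, the reaction energy to -34.9 kcal/mol. The saddle point has N1-C4 at 2.07 Å (bond order 0.43) and N6-C9 at 2.20 Å (bond order 0.31). The 45 steps of its class, computed alike, have a median of 39% for how far the two forming bonds have come at the saddle point, and eight of ten lie between 35% and 41%; here it is 38% on the mean: this step lies inside that span. Cut in two at their median reaction energy, -26.9 kcal/mol, these steps part so: the more downhill half has its saddle points at a median of 38%, the other half at 40%: in this class the bonds have come less far at the saddle points of the more downhill steps; this step is of the more downhill half. Over 87 classes computed alike the classes' saddle points lie at a median of 27% in the most downhill third of the classes, by their median reaction energies (-107.9 kcal/mol to -31.5 kcal/mol), of 39% in the middle third and of 51% in the third at the uphill end (-9.5 kcal/mol to +39.7 kcal/mol); this step's class, at -26.9 kcal/mol, stands in the middle third; for related steps textbooks know this direction, the more downhill the earlier the saddle point, as the Hammond postulate. In this step's class the bonds have come within 4 points of the class's median in eight of ten or more of the steps: so much to allow for on a next step of the class; less far the more downhill that next step is.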